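`[CH:1]#[CH:6].c1coc(O[BH:8]Oc2ccco2)c1`

Bonds to make and break in this step, by label: C1-B8, C6-H8 and B8-H8, in `[CH:1]#[CH:6].c1coc(O[BH:8]Oc2ccco2)c1>>c1coc(O[B:8](Oc2ccco2)[CH:1]=[CH2:6])c1`. The step drawn here, read from left to right, is a hydroboration of an alkyne by a free monomeric borane, boron and hydrogen adding to one side over four centres.

Notes to self, left side first: two molecules stand there. The alkyne is `[CH:1]#[CH:6]`, plain acetylene: two carbons, C1 and C6, joined by a triple bond, each with one unnamed hydrogen and no other neighbour. It is symmetric as drawn, and the labels alone tell C1 from C6. The borane is `c1coc(O[BH:8]Oc2ccco2)c1`. B8 carries H8 and two oxygens, three neighbours in all. Each of those two oxygens leads on to a furan ring, five ring atoms of which one is oxygen, and it joins that ring at a carbon next to the ring oxygen. The two furyloxy arms on B8 are drawn identical.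

Right side: one molecule, `c1coc(O[B:8](Oc2ccco2)[CH:1]=[CH2:6])c1`, an ethenyl group attached to boron through C1. C1-B8 is a new bond. C6-H8 is a new bond as well. B8-H8 is gone, with H8 passing from B8 to C6. C1-C6 is drawn triple on the left and double on the right. B8 has three neighbours here too, now C1 and the two oxygens. C1 carries B8, C6 and its one unnamed hydrogen. C6 carries C1, the former H8 and its own unnamed hydrogen, which makes it a methylene end. No atom bears a formal charge on either side.

The geometries come from B3LYP-D3(BJ)/def2-SVP and stay the same at both levels; reaction energies are differences between the separate, relaxed molecules of the two sides; electronic energies in the gas phase are used throughout. For this step the calculation gives a reaction energy of -54.9 kcal/mol at B3LYP-D3(BJ)/def2-SVP and of -49.5 kcal/mol at B3LYP-D3(BJ)/def2-TZVP; the shift is +5.4 kcal/mol. For this class (104 counted steps), the shift has its median at +4.4 kcal/mol; +4.0 kcal/mol to +5.3 kcal/mol holds eight of ten; this step is among those counted and lies over that span. For a further step of this class, add 4.4 kcal/mol to its reaction energy at B3LYP-D3(BJ)/def2-SVP to estimate the one at B3LYP-D3(BJ)/def2-TZVP, give or take 0.9 kcal/mol, as far as that span reaches from the median; what the margin covers is the shift's spread among the counted steps, not the error of either level. For this step the rule yields -54.9 kcal/mol plus 4.4 kcal/mol, that is -50.5 kcal/mol; the value computed at B3LYP-D3(BJ)/def2-TZVP is -49.5 kcal/mol; 1.0 kcal/mol apart, outside the margin.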